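I start where the forecaster started. The forecaster thought first of a shift of the dimethylamino group along a three-carbon frame. I write the reaction down to follow it: `C[C:7](=[C:8]=[O:5])[CH2:3][N:6](C)C>>C[C:7]([C:8](=[O:5])[N:6](C)C)=[CH2:3]`.

What do the drawn structures fix? N6 sits on the methylene carbon C3. C3 is bonded to C7. C7 carries a methyl group and is doubly bonded to C8, which is doubly bonded to O5. In the product N6 is bonded to C8. The new bond is N6-C8. The bond that breaks is C3-N6. C3, C7, C8 and N6 make a ring of four atoms at the saddle point. I commit to that frame.

Now the forecaster's reasoning. The forecaster reasoned that the lone pair on nitrogen would attack the central ketene carbon with ease. It reasoned that the new bond should therefore be quite far formed at the saddle point. The cleavage of the old bond to nitrogen was expected to be the costly part. The forecaster argued that the four-membered ring would force a poor angle of approach and would add to the cost. It thought the two methyl groups on nitrogen would help the attack. Weighing an easy attack against the ring and a strong bond to be cleaved, the forecaster expected a barrier of middling height. It expected a transition state of central character, with the new bond somewhat more formed than the old one would be broken.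

Next I look at the geometry. At the start the calculation gives a C3-N6 distance of 1.45 Å at the reactant end of the path. The saddle point shows lengths of 1.55 Å for N6-C8 and 1.97 Å for C3-N6 at the transition state. At the far end the calculation gives an N6-C8 distance of 1.37 Å at the product end of the path.

How far have the bonds changed? A word on terms: charges are IAO charges and bond orders are Wiberg bond orders in the IAO basis, at B3LYP-D3(BJ)/def2-SVP. The calculation gives an N6-C8 bond order of 0.82 at the transition state and a C3-N6 bond order of 0.53. In terms of progress, N6-C8 has covered 67% of the way to its product bond order, and C3-N6 has covered 48% of the way to its product bond order. On average the two forming and breaking bonds stand at 58% of their change in bond order. For the motion across the saddle the calculation gives a single imaginary frequency of 624i cm-1, and of the stretching of the two forming and breaking bonds in the imaginary mode, C3-N6 makes up 94%.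

Now I need energies. The convention: unless something else is named, an energy here is an electronic energy at M06-2X/def2-TZVP on geometries from B3LYP-D3(BJ)/def2-SVP in the gas phase, and a barrier is counted from the minimum at the reactant end of the path. According to the calculation, the same saddle point gives a barrier in electronic energy above the minimum at the reactant end of the path in the gas phase of 32.1 kcal/mol at B3LYP-D3(BJ)/def2-SVP, 35.5 kcal/mol at ωB97M-V/def2-TZVP and 36.8 kcal/mol at M06-2X/def2-TZVP. For the whole step the calculation gives a reaction energy of -22.0 kcal/mol in electronic energy between the minima at the two ends of the path at M06-2X/def2-TZVP//B3LYP-D3(BJ)/def2-SVP in the gas phase.

Now item by item. On the forming bond: the blind forecast of 1.75 Å for N6-C8 at the transition state came out 0.20 Å too long. On the breaking bond: the forecast of 2.05 Å for C3-N6 came out 0.08 Å too long, which counts as a hit. On the character of the saddle point: the blind forecast that the transition state would be central holds: this is a central transition state. On the barrier: the blind forecast of 29.0 kcal/mol for the barrier in electronic energy above the minimum at the reactant end of the path at M06-2X/def2-TZVP//B3LYP-D3(BJ)/def2-SVP in the gas phase came out 7.8 kcal/mol too low.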